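Which bonds must be made and broken in `C[C:4](=[CH2:7])[C:9](c1ccc(C#N)cc1)=[N+:3]=[N-:2]>>C[C:4]1=[C:9](c2ccc(C#N)cc2)[N:3]=[N:2][CH2:7]1`, and what barrier does the step carry?

The step drawn here, read from left to right, is a 1,5-electrocyclisation of a vinyldiazo compound to a 3H-pyrazole.

C7-N2 is the one bond that forms, and no bond breaks. C7-C4 and C9-N3 drop to single bonds and C4-C9 rises to a double bond. The reactant `[CH2:7]=[C:4](C)[C:9](=[N+:3]=[N-:2])c1ccc(C#N)cc1` holds an open chain of five atoms: C7, C4, C9, N3 and N2. C7 is a methylene end, double-bonded to C4. C4 carries a methyl group and is joined by a single bond to C9. C9 carries a para-cyanophenyl ring and is the carbon of the diazo group, in which N3 bears the positive formal charge and N2 the negative one. C7 and N2, the two ends of the chain, are the atoms that bond. In the product `C[C:4]1=[C:9](c2ccc(C#N)cc2)[N:3]=[N:2][CH2:7]1`, the new bond closes a five-membered ring of C7, C4, C9, N3 and N2. C7 is now a ring methylene bound to N2, and the formal charges on N3 and N2 are gone.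

The geometries come from B3LYP-D3(BJ)/def2-SVP; the barriers, electronic energies in the gas phase, count from the reactant at its lowest located minimum. From B3LYP/def2-SVP to B3LYP-D3(BJ)/def2-SVP this step's barrier goes from 24.2 kcal/mol to 23.9 kcal/mol: by -0.3 kcal/mol. For that change the class's median is -0.3 kcal/mol over 65 steps computed alike; eight of ten lie between -0.7 kcal/mol and -0.1 kcal/mol; this step lies inside that span. A small median move, -0.3 kcal/mol: the allowance is what to mind; for a next step of this class computed alike, add the class's median to its barrier at B3LYP/def2-SVP and allow 0.4 kcal/mol either way for the barrier at B3LYP-D3(BJ)/def2-SVP: the sum lay that near in eight of ten or more of the steps counted. Left as it stands, this step's 24.2 kcal/mol at B3LYP/def2-SVP lies 0.3 kcal/mol from its barrier at B3LYP-D3(BJ)/def2-SVP; adding the median gives 23.9 kcal/mol and leaves 0.0 kcal/mol: within the allowance. None of the 65 steps counted is this step.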